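Take the step as drawn: `CO[C:8]([CH:3]=[CH2:5])=[CH2:4].O=C1C[C:9](=[CH2:7])C(=O)O1>>CO[C:8]1=[CH:3][CH2:5][CH2:7][C@@:9]2(CC(=O)OC2=O)[CH2:4]1`. What sits on the reacting atoms? C8 carries a methoxy group, while C4 and C5 are bare methylene ends. C7 is a methylene end too, double-bonded to C9. C9 belongs to a five-membered anhydride ring, with a carbonyl carbon on one side and a ring methylene on the other. Two bonds form, C4-C9 and C5-C7. C3-C8 rises to a double bond, while C5-C3, C8-C4 and C7-C9 each drop to a single bond.

The step drawn here, read from left to right, is a Diels-Alder reaction.

What should such a pair cost? The forecaster reasoned that the methoxy group would concentrate the diene's occupied density on C4. It reasoned that the carbonyl groups would concentrate the acceptor orbital on C7. The best electronic match would then pair C4 with C7. The drawn pairing of C4 with C9 should therefore put the barrier above the best value for these partners. The forecaster judged that a fully substituted C9 would add to that cost. The forecaster reasoned that trading two pi bonds for two new single bonds should make the step downhill, and it thought the spiro centre would trim that gain.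

The optimised transition state is endo, and its reacting atoms form a ring of six. But which number deserves the name barrier? First the terms have to be fixed. The level is ωB97M-V/def2-TZVP//B3LYP-D3(BJ)/def2-SVP in the gas phase and the energies are given in electronic energy, unless something else is named; a barrier is counted from the separated molecules. The calculation gives a 17.4 kcal/mol barrier in electronic energy above the separated molecules at ωB97M-V/def2-TZVP//B3LYP-D3(BJ)/def2-SVP in the gas phase. The blind forecast of 18.0 kcal/mol for the barrier in electronic energy above the separated molecules at ωB97M-V/def2-TZVP//B3LYP-D3(BJ)/def2-SVP in the gas phase lies 0.6 kcal/mol over the calculated value and counts as a hit.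

Is bare electronic energy enough? Zero-point motion brings a 19.0 kcal/mol barrier in electronic energy with zero-point energy above the separated molecules at ωB97M-V/def2-TZVP//B3LYP-D3(BJ)/def2-SVP in the gas phase. Enthalpy stands at an 18.3 kcal/mol barrier in enthalpy above the separated molecules at ωB97M-V/def2-TZVP//B3LYP-D3(BJ)/def2-SVP in the gas phase. Free energy comes to a 32.6 kcal/mol barrier in free energy (harmonic, 1 atm) above the separated molecules at ωB97M-V/def2-TZVP//B3LYP-D3(BJ)/def2-SVP in the gas phase. Another treatment of the low modes yields a 33.2 kcal/mol barrier in free energy (low modes after Grimme, 1 atm) above the separated molecules at ωB97M-V/def2-TZVP//B3LYP-D3(BJ)/def2-SVP in the gas phase. The standard state of a free energy for dissolved species is a fixed reference concentration, the molar one, in place of the reference pressure of a gas. On that footing the barrier stands at a 30.8 kcal/mol barrier in free energy (harmonic, 1 M) above the separated molecules at ωB97M-V/def2-TZVP//B3LYP-D3(BJ)/def2-SVP in the gas phase, and the low-mode treatment brings a 31.3 kcal/mol barrier in free energy (low modes after Grimme, 1 M) above the separated molecules at ωB97M-V/def2-TZVP//B3LYP-D3(BJ)/def2-SVP in the gas phase.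

What does the choice of functional and basis set do to the number? On unchanged geometries, the barrier in electronic energy above the separated molecules in the gas phase, always with the saddle point and the minima on both sides as optimised at B3LYP-D3(BJ)/def2-SVP, comes to 9.5 kcal/mol at B3LYP-D3(BJ)/def2-SVP, 7.5 kcal/mol at PBE0-D3(BJ)/def2-SVP, 10.7 kcal/mol at PBE0-D3(BJ)/def2-TZVP, 13.9 kcal/mol at ωB97X-D/def2-SVP and 17.4 kcal/mol at ωB97M-V/def2-TZVP. Step by step, in electronic energy in the gas phase, the change from B3LYP-D3(BJ)/def2-SVP to PBE0-D3(BJ)/def2-SVP//B3LYP-D3(BJ)/def2-SVP lowers the barrier, counted from the separated molecules, by 2.0 kcal/mol. Next, in electronic energy in the gas phase, the change from B3LYP-D3(BJ)/def2-SVP to PBE0-D3(BJ)/def2-TZVP//B3LYP-D3(BJ)/def2-SVP raises the barrier, counted from the separated molecules, by 1.2 kcal/mol. Finally, in electronic energy in the gas phase, the change from B3LYP-D3(BJ)/def2-SVP to ωB97X-D/def2-SVP//B3LYP-D3(BJ)/def2-SVP raises the barrier, counted from the separated molecules, by 4.4 kcal/mol.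

And a surrounding medium? Going from the gas phase to a conductor-like polarizable continuum model of toluene at B3LYP-D3(BJ)/def2-SVP, in electronic energy, moves the barrier, counted from the separated molecules, by 0.0 kcal/mol, which counts as about the same, and going from the gas phase to the SMD (solvation model based on density) continuum model of toluene at B3LYP-D3(BJ)/def2-SVP, in electronic energy, moves the barrier, counted from the separated molecules, by 0.1 kcal/mol, which counts as about the same. Going from the gas phase to a conductor-like polarizable continuum model of acetonitrile at B3LYP-D3(BJ)/def2-SVP, in electronic energy, moves the barrier, counted from the separated molecules, by 0.2 kcal/mol, which counts as about the same, and going from the gas phase to the SMD (solvation model based on density) continuum model of acetonitrile at B3LYP-D3(BJ)/def2-SVP, in electronic energy, moves the barrier, counted from the separated molecules, by 0.6 kcal/mol, which counts as about the same.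

Where does the step lead? The path ends with a -32.6 kcal/mol reaction energy in electronic energy between the minima at the two ends of the path at ωB97M-V/def2-TZVP//B3LYP-D3(BJ)/def2-SVP in the gas phase. The geometry's own level has a -29.9 kcal/mol reaction energy in electronic energy between the minima at the two ends of the path at B3LYP-D3(BJ)/def2-SVP in the gas phase. The calculation adds a -48.1 kcal/mol reaction energy in electronic energy between the separate, relaxed molecules of the two sides at ωB97M-V/def2-TZVP//B3LYP-D3(BJ)/def2-SVP in the gas phase. The blind forecast of -36.0 kcal/mol for the reaction energy in electronic energy between the separate, relaxed molecules of the two sides at ωB97M-V/def2-TZVP//B3LYP-D3(BJ)/def2-SVP in the gas phase lies 12.1 kcal/mol over the calculated value.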